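Two hydrogens, one double bond: the forecaster thought at once of a double hydrogen transfer in a single event. Let me set the scene before I follow that thought. Partner A is `[H]/N=C\[NH:7][OH:6]`, which bears H7, O6, H6 and N7, and partner B is `[CH2:5]=[CH:4]C`, which bears C4 and C5. I read the bonds off the drawing. H7 leaves N7 and goes to C4, the carbon with the methyl group. H6 leaves O6 and goes to C5, the terminal methylene carbon. The six reacting atoms close a ring at the transition state. That much is drawn.

Now the forecaster's reasoning. The forecaster judged H6 to be the proton-like hydrogen and H7 the hydride-like one. It reasoned that partial protonation at C5 would put positive character on C4, where the methyl group could support it. From this the forecaster expected H6-O6 to be stretched and C5-H6 to be fairly well formed at the saddle point. For the barrier, the forecaster argued that bending two hydrogens onto one double bond at once should be costly. It reasoned that making the nitroso group would pay back less than the nitrogen-nitrogen multiple bond of a diimide does, so the step should be roughly thermoneutral. With that weak drive the forecaster expected a central transition state.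

I go to the geometry now, one bond at a time. I start at the oxygen side. In the reactant the optimised structure has H6-O6 at 0.98 Å at the reactant end of the path. At the saddle point I find H6-O6 at 1.63 Å at the transition state. On this distance, the forecast of 1.25 Å for H6-O6 is 0.38 Å shorter than the calculated value. I move to the carbon that receives this hydrogen. Here the calculation finds C5-H6 at 1.16 Å, and the path ends with C5-H6 at 1.10 Å at the product end of the path. The blind forecast of 1.35 Å for C5-H6 at the transition state is 0.19 Å longer than the calculated value. The other hydrogen comes next. The saddle point shows H7-N7 at 1.15 Å and C4-H7 at 1.53 Å.

How far has each bond come? I need a measure: the bond orders are of Wiberg's kind, in the IAO basis and the charges are IAO charges, at B3LYP-D3(BJ)/def2-SVP. For the pair around H6, H6-O6 stands at 79% of its change in bond order at the transition state, and C5-H6 stands at 77% of its change in bond order. For the pair around H7, H7-N7 stands at 30% of its change in bond order, and C4-H7 stands at 28% of its change in bond order. I take the mean next: on average the four forming and breaking bonds stand at 53% of their change in bond order. As to where the saddle point lies on the path, the blind forecast that the transition state would be central holds: the saddle point is central.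

The height remains. I fix the convention: what follows is electronic energy at M06-2X/def2-TZVP on geometries from B3LYP-D3(BJ)/def2-SVP in the gas phase wherever nothing else is named, with each barrier counted from the complex of the two partners. The computed climb is a barrier in electronic energy above the complex of the two partners at M06-2X/def2-TZVP//B3LYP-D3(BJ)/def2-SVP in the gas phase that comes to 48.3 kcal/mol. Against that number, the blind forecast of 32.0 kcal/mol for the barrier in electronic energy above the complex of the two partners at M06-2X/def2-TZVP//B3LYP-D3(BJ)/def2-SVP in the gas phase lies 16.3 kcal/mol under the calculated value.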